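Notes to self on one step, frontier orbitals to begin with. Of the two molecules, partner A is `O=C([C:2]#[N+:6][S-:1])C(F)(F)F`, which bears S1, C2 and N6, and partner B is `C[C:4](=[O:3])c1ncco1`, which bears O3 and C4. The calculation places the HOMO of partner A at -7.2 eV at B3LYP-D3(BJ)/def2-SVP and the LUMO of partner A at -3.6 eV at B3LYP-D3(BJ)/def2-SVP. Partner B has the HOMO of partner B at -7.3 eV at B3LYP-D3(BJ)/def2-SVP and the LUMO of partner B at -2.0 eV at B3LYP-D3(BJ)/def2-SVP. Which HOMO-to-LUMO pairing across the two molecules has the narrower gap? Across this pair, the gap from the HOMO of partner B to the LUMO of partner A at B3LYP-D3(BJ)/def2-SVP, 3.6 eV, is smaller than the gap from the HOMO of partner A to the LUMO of partner B at B3LYP-D3(BJ)/def2-SVP, 5.2 eV.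

Now the structures. The step as drawn: `O=C(C(F)(F)F)[C:2]#[N+:6][S-:1].C[C:4](c1ncco1)=[O:3]>>C[C@@:4]1(c2ncco2)[S:1][N:6]=[C:2](C(=O)C(F)(F)F)[O:3]1`. As drawn, from left to right, this step is a 1,3-dipolar cycloaddition of a nitrile sulfide to a carbonyl group.

Reading partner A along its chain: S1 is the terminal atom and bears the formal negative charge, N6 stands between S1 and C2 and bears the formal positive charge, and C2 carries a carbonyl group with a trifluoromethyl group on it. In partner B, C4 carries a methyl group and an oxazole ring, and O3 is its carbonyl oxygen. Two bonds form, C2-O3 and S1-C4, and the new ring runs S1, C4, O3, C2, N6. O3-C4 drops to a single bond. C2-N6 is drawn triple on the left and double on the right. The carbonyl group on C2 stays outside the ring.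

Open questions for the saddle point: how long are the new bonds there, how far has each come, and which partner gives electrons?

The optimised saddle point has a single imaginary frequency of 369i cm-1 and lengths of 1.86 Å for C2-O3 and 2.81 Å for S1-C4 at the transition state. At the other end stand C2-O3 measuring 1.36 Å at the product end of the path and S1-C4 measuring 1.91 Å.

For the next part, by bond order is meant the Wiberg bond order in the IAO basis, by charge the IAO charge, at B3LYP-D3(BJ)/def2-SVP. The saddle point carries a bond order of 0.37 for C2-O3 at the transition state and a bond order of 0.22 for S1-C4. In terms of progress, C2-O3 stands at 36% of its change in bond order, and S1-C4 stands at 25% of its change in bond order. The bonds of the old framework stand at a bond order of 2.07 for C2-N6 and a bond order of 1.50 for O3-C4.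

Where does this point lie along the path? The saddle point is early, and the path runs in one stage.

On the electrons, the two molecules hold a net charge of -0.02 e on partner A at the transition state and a net charge of 0.02 e on partner B at the transition state.

How high is the climb, and where does the step end? For energies, the setting, unless another is named: electronic energy, ωB97M-V/def2-TZVP//B3LYP-D3(BJ)/def2-SVP, the gas phase, with a barrier measured from the complex of the two partners. The calculation gives a 15.0 kcal/mol barrier at ωB97M-V/def2-TZVP//B3LYP-D3(BJ)/def2-SVP in the gas phase, in electronic energy, above the complex of the two partners. The step closes with a reaction energy of -30.3 kcal/mol at ωB97M-V/def2-TZVP//B3LYP-D3(BJ)/def2-SVP in the gas phase, in electronic energy, between the minima at the two ends of the path.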